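Notes to self, reading `COC(=O)[C:4]1=[CH:5][C@@H:7]2[C@@](C)(F)C[C@H:8]1[O:3][C:6]2=O>>COC(=O)[C:4]1=[CH:8]C[C@](C)(F)[CH:7]=[CH:5]1.O=[C:6]=[O:3]` for what sits at the reacting atoms: the ester group is on C4, there is one hydrogen each on C5, C7 and C8, and C6 carries a carbonyl oxygen. The step drawn here, read from left to right, is a retro-Diels-Alder loss of carbon dioxide from the bicyclic adduct of a 2-pyrone and an alkene. The reactant `COC(=O)[C:4]1=[CH:5][C@H:7]2[C:6](=O)[O:3][C@@H:8]1C[C@]2(C)F` has C7 and C8 as its bridgeheads, joined by three bridges of two atoms each. One bridge is C5 and C4 with their double bond, one is C6 and O3, and the third is two unlabelled carbons. Of those two carbons, the one bonded to C7 carries a methyl group and a fluorine, and the one bonded to C8 is a methylene. Two bonds break: C7-C6, a carbon-carbon bond, and C8-O3, a carbon-oxygen bond. O3-C6 rises to a double bond, and this pair of atoms leaves as `O=C=O`. In the carbon ring, C7-C5 rises to a double bond, C4-C8 rises to a double bond, and C5-C4 drops to a single bond. The product `COC(=O)[C:4]1=[CH:8]C[C@](C)(F)[CH:7]=[CH:5]1` is a six-membered carbon ring with two double bonds, linked through C4 and C5. C7 and C8 are stereocentres in the reactant, and in this product each is a ring alkene carbon with one hydrogen. One level serves throughout, B3LYP-D3(BJ)/def2-SVP, and the energies are electronic; the structures are the gas-phase ones throughout, and a solvent model is laid on them in single-point calculations; a barrier is counted from the reactant at its lowest located minimum. This step has a barrier of 30.8 kcal/mol in a conductor-like polarizable continuum model of acetonitrile and one of 30.9 kcal/mol in the SMD (solvation model based on density) continuum model of acetonitrile: the change of model shifts the barrier by +0.1 kcal/mol. Taking the 400 counted steps of the class together, the same change of model shifts the barrier by +0.3 kcal/mol in the median, and by +0.1 kcal/mol to +0.4 kcal/mol in eight of ten; this step belongs to those counted and lies at the lower edge of that span. Should a further step of the class come up, its barrier in the conductor-like model of acetonitrile plus 0.3 kcal/mol stands for the one in the SMD model of acetonitrile; the margin that goes with the estimate is 0.2 kcal/mol, the span's greatest distance from the median; what the margin covers is the shift's spread among the counted steps, not a model's error; with 0.2 kcal/mol of margin on 0.3 kcal/mol, eight cases of ten share the sign of the shift, while its size runs from +0.1 kcal/mol to +0.4 kcal/mol. With this step's own numbers the rule reads 30.8 kcal/mol plus 0.3 kcal/mol, or 31.1 kcal/mol; the barrier computed in the SMD model of acetonitrile is 30.9 kcal/mol, so that 0.2 kcal/mol lies between the two, inside the margin; the barrier in the conductor-like model of acetonitrile, left as it is, lies 0.1 kcal/mol from the value computed in the SMD model of acetonitrile: nearer than the rule's estimate.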